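`O[c:3]1[cH:9][n:7][nH:4][cH:6]1`

The ring in which the bonds change is the ring of the molecule itself: five atoms, C3, C9, N7, N4 and C6, joined in that sequence and closed again from C6 to C3. The starting material is `Oc1cn[nH]c1`, written with labels as `O[c:3]1[cH:9][n:7][nH:4][cH:6]1`. C3 bears the hydroxyl group, N4 bears a hydrogen, and C9 and C6 each bear one hydrogen.

The products are two open fragments. One is `[CH:9]#[N+:7][NH-:4]`, made of C9, N7 and N4. The second is `[CH:6]#[C:3]O`, made of C3 and C6, with the hydroxyl group still on C3. To get from the ring to these two fragments, two ring bonds have to go. C3-C9 breaks. C6-N4 breaks. The three ring bonds that stay are then shared out between the fragments: two in the fragment with the nitrogen atoms, one in the fragment with the hydroxyl group. In the drawn product, C3 and C6 are joined by a triple bond, and so are N7 and C9.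

That leaves a few plain questions for anyone who wants to know whether this ring can be taken apart in this way. How high is the climb? Where on the path does the top lie? How far has each of the two breaking bonds come at the top? Does the path have a resting place between the two cuts?

Two conventions are needed for what comes next. For the energies, barriers are counted from the minimum at the reactant end of the path; unless something else is named they are given in electronic energy, in the gas phase, at B3LYP-D3(BJ)/def2-SVP. For the bonds, bond orders are Wiberg bond orders in the IAO basis.

On the question of a resting place, the calculation finds that the path has a single stage.

Now walk along the path and watch the two ring bonds that are being cut, their lengths and their bond orders, beside the energy. In the calculation, 50% into the stretch of the path in which the bonds change, the electronic energy at B3LYP-D3(BJ)/def2-SVP in the gas phase stands at 89.7 kcal/mol above the minimum at the reactant end of the path; C3-C9 is 1.72 Å long (bond order 0.84), C6-N4 is 2.23 Å long (0.65).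

Each breaking bond has its own midpoint. According to the calculation, C6-N4 reaches half of its change at 52% of the stretch of the path in which the bonds change, and C3-C9 reaches half of its change at 61% of that stretch.

Next, the top of the path. The calculation finds that the transition state lies at 83% of that stretch, and judged by how far the bond changes have come, the transition state is late. As for the two cuts there, C6-N4 and C3-C9 are about equally far along at the transition state.

The height of that top is the number a chemist asks for. The calculation gives a barrier of 119.7 kcal/mol in electronic energy above the minimum at the reactant end of the path at B3LYP-D3(BJ)/def2-SVP in the gas phase. A second energy calculation on the same geometries gives a barrier of 123.8 kcal/mol in electronic energy above the minimum at the reactant end of the path at ωB97M-V/def2-TZVP//B3LYP-D3(BJ)/def2-SVP in the gas phase.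

What remains is the far side of the top, where the thing to look at is the separation of the two fragments and the energy that goes with it. By the calculation, 99% into the stretch of the path in which the bonds change, the electronic energy at B3LYP-D3(BJ)/def2-SVP in the gas phase stands at 116.9 kcal/mol above the minimum at the reactant end of the path; C3-C9 is 2.50 Å long (bond order 0.08), C6-N4 is 2.68 Å long (0.07).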